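A: Take the step as drawn: `CO[C:2]1=[CH:4][C@@H:5](C[Si](C)(C)C)[C:8]1=O>>CO[C:2](/[CH:4]=[CH:5]/C[Si](C)(C)C)=[C:8]=O`. In the reactant, C2, C4, C5 and C8 make up a four-membered ring. C2 carries the methoxy group, C4 one hydrogen, and C5 one hydrogen and the trimethylsilylmethyl group, while C8 is the carbonyl carbon.

B: Which ring bond goes?

A: C8-C5 breaks, the bond between the carbonyl carbon and the carbon with the silyl side chain. C2-C4 drops to a single bond. C4-C5 rises to a double bond, and so does C8-C2.

As drawn, from left to right, this step is an electrocyclic ring opening of a cyclobutenone to a vinylketene.

B: Where was the geometry found?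

A: The saddle point and the minima on both sides were optimised at B3LYP-D3(BJ)/def2-SVP, and each other level is a single point on those geometries. Two questions are open. How high is the barrier at each level, and how far does the number differ from one level to the next?

B: Begin with the geometry's own level.

A: The level is B3LYP-D3(BJ)/def2-SVP in the gas phase and the energies are given in electronic energy, unless something else is named; a barrier is counted from the reactant at its lowest located minimum. For this step the calculation finds a barrier in electronic energy above the reactant at its lowest located minimum at B3LYP-D3(BJ)/def2-SVP in the gas phase that comes to 27.1 kcal/mol. The step also carries a reaction energy in electronic energy between the separate, relaxed molecules of the two sides at B3LYP-D3(BJ)/def2-SVP in the gas phase that comes to 9.9 kcal/mol.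

B: Now the first single point, on those same geometries. What does it give?

A: This single point returns a barrier in electronic energy above the reactant at its lowest located minimum at B3LYP/6-31G(d)//B3LYP-D3(BJ)/def2-SVP in the gas phase that comes to 27.4 kcal/mol. Beside it stands a reaction energy in electronic energy between the separate, relaxed molecules of the two sides at B3LYP/6-31G(d)//B3LYP-D3(BJ)/def2-SVP in the gas phase that comes to 9.6 kcal/mol. Set against B3LYP-D3(BJ)/def2-SVP, B3LYP/6-31G(d)//B3LYP-D3(BJ)/def2-SVP moves the barrier, counted from the reactant at its lowest located minimum, by 0.4 kcal/mol, which counts as about the same, both in electronic energy in the gas phase.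

B: Take the next name, with the basis set unchanged.

A: Its single point returns a barrier in electronic energy above the reactant at its lowest located minimum at M06-2X/6-31G(d)//B3LYP-D3(BJ)/def2-SVP in the gas phase that comes to 31.7 kcal/mol. For the two sides it has a reaction energy in electronic energy between the separate, relaxed molecules of the two sides at M06-2X/6-31G(d)//B3LYP-D3(BJ)/def2-SVP in the gas phase that comes to 12.7 kcal/mol. Set against B3LYP-D3(BJ)/def2-SVP, M06-2X/6-31G(d)//B3LYP-D3(BJ)/def2-SVP raises the barrier, counted from the reactant at its lowest located minimum, by 4.7 kcal/mol, both in electronic energy in the gas phase.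

B: Keep that name and change the basis set.

A: The calculation now has a barrier in electronic energy above the reactant at its lowest located minimum at M06-2X/def2-TZVP//B3LYP-D3(BJ)/def2-SVP in the gas phase that comes to 30.2 kcal/mol. The two sides stand at a reaction energy in electronic energy between the separate, relaxed molecules of the two sides at M06-2X/def2-TZVP//B3LYP-D3(BJ)/def2-SVP in the gas phase that comes to 8.9 kcal/mol. Set against B3LYP-D3(BJ)/def2-SVP, M06-2X/def2-TZVP//B3LYP-D3(BJ)/def2-SVP raises the barrier, counted from the reactant at its lowest located minimum, by 3.1 kcal/mol, both in electronic energy in the gas phase.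

B: Two names remain. What about the first of them?

A: Here the step comes with a barrier in electronic energy above the reactant at its lowest located minimum at PBE0-D3(BJ)/def2-TZVP//B3LYP-D3(BJ)/def2-SVP in the gas phase that comes to 28.4 kcal/mol. Next to it comes a reaction energy in electronic energy between the separate, relaxed molecules of the two sides at PBE0-D3(BJ)/def2-TZVP//B3LYP-D3(BJ)/def2-SVP in the gas phase that comes to 11.7 kcal/mol. Set against B3LYP-D3(BJ)/def2-SVP, PBE0-D3(BJ)/def2-TZVP//B3LYP-D3(BJ)/def2-SVP raises the barrier, counted from the reactant at its lowest located minimum, by 1.3 kcal/mol, both in electronic energy in the gas phase.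

B: And the last one?

A: Its entry for the step is a barrier in electronic energy above the reactant at its lowest located minimum at ωB97M-V/def2-TZVP//B3LYP-D3(BJ)/def2-SVP in the gas phase that comes to 30.8 kcal/mol. With it goes a reaction energy in electronic energy between the separate, relaxed molecules of the two sides at ωB97M-V/def2-TZVP//B3LYP-D3(BJ)/def2-SVP in the gas phase that comes to 11.5 kcal/mol. Set against B3LYP-D3(BJ)/def2-SVP, ωB97M-V/def2-TZVP//B3LYP-D3(BJ)/def2-SVP raises the barrier, counted from the reactant at its lowest located minimum, by 3.8 kcal/mol, both in electronic energy in the gas phase.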